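Let me look at the drawn structures. The first partner is `C=C/[CH:5]=[N+:3](/C)[CH2-:6]`. I read it as an azomethine ylide. N3 sits in the middle and carries a methyl group. C5 is one end: it carries a vinyl group and one hydrogen. C6 is the other end: a methylene with nothing else on it. The second partner is `CC[C:8]#[C:1]C`, an internal alkyne. C1 carries a methyl group. C8 carries an ethyl group. Neither alkyne carbon has a hydrogen.

So the ylide ends can meet the alkyne carbons in two ways. I write one out: `C=C/[CH:5]=[N+:3](/C)[CH2-:6].CC[C:8]#[C:1]C>>C=C[C@H:5]1[N:3](C)[CH2:6][C:1](C)=[C:8]1CC`. That is path 2, and here C5-C8 forms and C6-C1 forms. Now the other: `C=C/[CH:5]=[N+:3](/C)[CH2-:6].CC[C:8]#[C:1]C>>C=C[C@H:5]1[N:3](C)[CH2:6][C:8](CC)=[C:1]1C`. That is path 1, and here C5-C1 forms and C6-C8 forms. Path 2 gives `C=C[C@@H:5]1[C:8](CC)=[C:1](C)[CH2:6][N:3]1C`. Path 1 gives `C=C[C@@H:5]1[C:1](C)=[C:8](CC)[CH2:6][N:3]1C`. Each product is a ring of five atoms with a nitrogen in it. In both, C5-N3 drops to a single bond, C1-C8 drops from a triple to a double bond, and the vinyl group stays on C5. The ethyl-bearing C8 ends up bonded to C5 on path 2 and to C6 on path 1. The fork is that one placement.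

What would one expect from the structures alone? The forecaster reasoned that a methyl and an ethyl would donate to about the same extent. It expected no electronic bias between C1 and C8. The forecaster thought that the ethyl-bearing carbon would prefer the open C6 terminus. The forecaster judged that this difference would be muted. It reasoned that the extra methylene of the ethyl group would interact only weakly with the vinyl group. The forecaster expected that the two barriers would come out about the same.

Energies are given in electronic energy at ωB97M-V/def2-TZVP//B3LYP-D3(BJ)/def2-SVP in the gas phase and a barrier is counted from the separated molecules, unless something else is named. The blind forecast that the two barriers would come out about the same holds: the barrier in electronic energy above the separated molecules at ωB97M-V/def2-TZVP//B3LYP-D3(BJ)/def2-SVP in the gas phase on path 1, 3.7 kcal/mol, and that on path 2, 3.8 kcal/mol, are about the same.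

Now the gap: the barrier in electronic energy above the separated molecules at ωB97M-V/def2-TZVP//B3LYP-D3(BJ)/def2-SVP in the gas phase of path 2 and that of path 1 lie 0.1 kcal/mol apart, which counts as about the same. For my verdict, path 1 and path 2 lie too close to name a winner.

Next I follow the two new bonds to the transition state. On each path the reacting atoms form a ring of five atoms. I need a measure of progress. Bond orders are Wiberg bond orders in the IAO basis, at B3LYP-D3(BJ)/def2-SVP. I begin with path 2. C5-C8 has made 17% of its change in bond order at the transition state of path 2, and C6-C1 has made 26% of its change in bond order. Now I ask the same of path 1. C5-C1 has made 17% of its change in bond order at the transition state of path 1, and C6-C8 has made 27% of its change in bond order. Set side by side, the two paths are about the same in the mean share of their change in bond order that the two forming bonds have made and the synchronicity, all at the transition state. As for where the transition state falls, the transition state is early in both paths.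

I turn to the two products. The reaction energy in electronic energy between the separate, relaxed molecules of the two sides at ωB97M-V/def2-TZVP//B3LYP-D3(BJ)/def2-SVP in the gas phase on path 1, -80.3 kcal/mol, and that on path 2, -80.7 kcal/mol, are about the same.

One last look at the barriers: the barrier in electronic energy above the separated molecules at B3LYP-D3(BJ)/def2-SVP in the gas phase on path 1, 1.0 kcal/mol, and that on path 2, 1.3 kcal/mol, are about the same.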